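Which groups sit on and next to the reacting atoms can be read from the reaction as drawn: `C[C:6](=[O:3])[N-:2][N+:9]#[C:4]c1cc(F)cc(F)c1>>C[c:6]1[o:3][c:4](-c2cc(F)cc(F)c2)[n:9][n:2]1`. As drawn, from left to right, this step is a ring closure of an N-acyl nitrile imine to a 1,3,4-oxadiazole.

In the reactant `C[C:6](=[O:3])[N-:2][N+:9]#[C:4]c1cc(F)cc(F)c1`, C6 is a carbonyl carbon: it bears a methyl group, holds O3 by a double bond and is tied to N2 by a single bond. N2 carries the formal negative charge and bears no hydrogen; its two neighbours are C6 and N9. N9 carries the formal positive charge and is joined to C4 by a triple bond. C4 bears the aryl group, a phenyl ring with two fluorine atoms, each meta to the ring carbon attached to C4. The reacting atoms form a chain that runs O3, C6, N2, N9, C4, with a formal charge on each of the two nitrogens and none on the oxygen or on either carbon; the molecule as a whole is neutral. The two ends of that chain are O3 and C4.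

The drawn change comes to one new bond and three changes of order. C4-O3 forms and closes the ring. C6-O3 drops to a single bond, N2-C6 rises to a double bond, and C4-N9 drops to a double bond. The methyl group and the aryl group stay on their carbons, and no bond breaks. What is new in the product `Cc1nnc(-c2cc(F)cc(F)c2)o1` is a five-membered ring of one oxygen, two nitrogens and two carbons, with no formal charge on any atom.

Electronic energies in the gas phase, barriers from the reactant at its lowest located minimum; both levels on geometries from B3LYP-D3(BJ)/def2-SVP. The barrier of this step: 5.9 kcal/mol at B3LYP-D3(BJ)/def2-SVP; 5.7 kcal/mol at B3LYP-D3(BJ)/def2-TZVP; the move, -0.2 kcal/mol. In its class, 97 steps computed alike, the same change comes to -0.2 kcal/mol in the median and to between -0.9 kcal/mol and -0.1 kcal/mol in eight of ten: this step lies inside that span. Between B3LYP-D3(BJ)/def2-SVP and B3LYP-D3(BJ)/def2-TZVP the class's median move is small, -0.2 kcal/mol: on a next step of this class computed alike it is the allowance that counts: 0.7 kcal/mol around the barrier at B3LYP-D3(BJ)/def2-SVP with the median added, as in eight of ten or more of these steps. For this step too the sum came within the allowance: 5.7 kcal/mol, 0.0 kcal/mol from its barrier at B3LYP-D3(BJ)/def2-TZVP; without the median added the miss is 0.2 kcal/mol; this step is one of the 97 steps counted.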